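The bonds to be made and broken carry their atom labels in the drawn reaction `CC(=O)OC[C:7]#[N+:9][N-:4][CH:2]=[CH2:6]>>CC(=O)OC[C:7]1=[N:9][N:4]=[CH:2][CH2:6]1`. The step drawn here, read from left to right, is a 1,5-electrocyclisation of an N-vinyl nitrile imine. Of these bonds, C7-C6 is the one that forms, and no bond of the reactant breaks. C7-N9, a triple bond as drawn, drops to a double bond. N4-C2, a single bond as drawn in the reactant, rises to a double bond. C2-C6, the double bond of the vinyl group, drops to a single bond. The link between the two nitrogens is drawn single on both sides of the arrow. The reactant is an open chain, and its reacting atoms stand in the order C7, N9, N4, C2, C6. C7 bears no hydrogen and carries the acetoxymethyl group, a methylene joined through oxygen to an acetyl group. N9 lies between C7 and N4 and carries the formal positive charge. N4 bears no hydrogen, carries the formal negative charge and has C2 as its other neighbour. C2 is the inner carbon of the vinyl group and bears one hydrogen, and C6 is the terminal methylene of that group, with two hydrogens. C7 and C6 are the two ends of this chain of five atoms, so joining them closes a ring. One molecule stands on each side of the arrow, and no atom is gained or lost. The ester group lies outside the reacting atoms and is drawn unchanged. The product is neutral as drawn, with no formal charges: a five-membered ring of C7, N9, N4, C2 and C6, with C7-C6 as its new bond. In this ring, C7 bears the acetoxymethyl group, C2 bears its one hydrogen, and C6 is a ring methylene between C2 and C7. Both barriers count from the reactant at its lowest located minimum, at B3LYP-D3(BJ)/def2-SVP, with geometries and harmonic frequencies of that level, as an ideal gas at 298.15 K and 1 atm; in this class one molecule passes through the saddle point. Added here are the changes in zero-point energy and thermal enthalpy and the entropy term, which is minus the temperature times the change in entropy. The barrier goes from 16.6 kcal/mol in electronic energy to 17.1 kcal/mol in free energy: by +0.5 kcal/mol. The entropy term alone comes to +2.0 kcal/mol: a single molecule keeps its translation and nearly all its rotation on the way to the saddle point. In the 99 reactions counted for this class the median correction is +0.7 kcal/mol, four in five from -0.1 kcal/mol to +1.2 kcal/mol; here it lies inside that range. Adding 0.7 kcal/mol to the electronic barrier of each of these reactions gave the one in free energy to within 0.8 kcal/mol in at least four cases in five: the margin to keep. Here: 17.3 kcal/mol by the sum, 17.1 kcal/mol by the calculation: 0.2 kcal/mol apart, inside the margin.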